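Student: How high is the barrier of this step, and how far does the number differ from one level of theory to another?

Tutor: In `C/[N:9]=[N+:5](\C)[N-:4]c1cccc(F)c1.[CH:1]#[CH:2]>>C[N:9]1[N:5](C)[N:4](c2cccc(F)c2)[CH:2]=[CH:1]1`, two new bonds have to be made, N9-C1 and N4-C2. The bond N9-N5, drawn double on the left, drops to a single bond, and C1-C2, drawn triple on the left, stands as a double bond in the product. On the left N5 carries the formal plus charge and N4 the formal minus charge; on the right both charges are gone. The methyl groups stay on N9 and N5, and the fluorinated ring stays on N4. The step drawn here, read from left to right, is a 1,3-dipolar cycloaddition of an azimine to an alkyne.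

At the saddle point the reacting atoms form a ring of five atoms: N9, N5, N4, C2 and C1. That saddle point and the minima on both sides were optimised at B3LYP-D3(BJ)/def2-SVP. Every other level we meet is a single point on those structures. So there are two things to ask. How high is the barrier at the level of the geometry? And what number does each other level give for the same structures?

Let us take the first question. Energies are given in electronic energy at B3LYP-D3(BJ)/def2-SVP in the gas phase, unless something else is named, and a barrier is counted from the separated molecules. For the step as drawn, the calculation finds a barrier of 12.7 kcal/mol in electronic energy above the separated molecules at B3LYP-D3(BJ)/def2-SVP in the gas phase. The whole step comes with a reaction energy in electronic energy between the separate, relaxed molecules of the two sides at B3LYP-D3(BJ)/def2-SVP in the gas phase that comes to -57.3 kcal/mol.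

Now the second question, beginning with a change of basis set alone: B3LYP-D3(BJ)/def2-TZVP has the functional of the geometry's level on a second basis set. The calculation now has a barrier of 16.1 kcal/mol in electronic energy above the separated molecules at B3LYP-D3(BJ)/def2-TZVP//B3LYP-D3(BJ)/def2-SVP in the gas phase. For the two sides, we have a reaction energy in electronic energy between the separate, relaxed molecules of the two sides at B3LYP-D3(BJ)/def2-TZVP//B3LYP-D3(BJ)/def2-SVP in the gas phase that comes to -49.6 kcal/mol. Set against B3LYP-D3(BJ)/def2-SVP, B3LYP-D3(BJ)/def2-TZVP//B3LYP-D3(BJ)/def2-SVP raises the barrier, counted from the separated molecules, by 3.4 kcal/mol, both in electronic energy in the gas phase.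

Next, keep the basis set of the geometry's level and take a second functional, as PBE0-D3(BJ)/def2-SVP does. The step then carries a barrier of 11.2 kcal/mol in electronic energy above the separated molecules at PBE0-D3(BJ)/def2-SVP//B3LYP-D3(BJ)/def2-SVP in the gas phase. Its two sides give a reaction energy in electronic energy between the separate, relaxed molecules of the two sides at PBE0-D3(BJ)/def2-SVP//B3LYP-D3(BJ)/def2-SVP in the gas phase that comes to -66.0 kcal/mol. Set against B3LYP-D3(BJ)/def2-SVP, PBE0-D3(BJ)/def2-SVP//B3LYP-D3(BJ)/def2-SVP lowers the barrier, counted from the separated molecules, by 1.5 kcal/mol, both in electronic energy in the gas phase.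

Two levels remain, and each has its own functional and its own basis set. With M06-2X/6-311+G(d,p) you get a barrier of 15.2 kcal/mol in electronic energy above the separated molecules at M06-2X/6-311+G(d,p)//B3LYP-D3(BJ)/def2-SVP in the gas phase. Beside it stands a reaction energy in electronic energy between the separate, relaxed molecules of the two sides at M06-2X/6-311+G(d,p)//B3LYP-D3(BJ)/def2-SVP in the gas phase that comes to -56.8 kcal/mol. Set against B3LYP-D3(BJ)/def2-SVP, M06-2X/6-311+G(d,p)//B3LYP-D3(BJ)/def2-SVP raises the barrier, counted from the separated molecules, by 2.5 kcal/mol, both in electronic energy in the gas phase.

The last level, on the same structures, yields a barrier of 16.0 kcal/mol in electronic energy above the separated molecules at ωB97M-V/def2-TZVP//B3LYP-D3(BJ)/def2-SVP in the gas phase. For the step as a whole it yields a reaction energy in electronic energy between the separate, relaxed molecules of the two sides at ωB97M-V/def2-TZVP//B3LYP-D3(BJ)/def2-SVP in the gas phase that comes to -58.0 kcal/mol. Set against B3LYP-D3(BJ)/def2-SVP, ωB97M-V/def2-TZVP//B3LYP-D3(BJ)/def2-SVP raises the barrier, counted from the separated molecules, by 3.3 kcal/mol, both in electronic energy in the gas phase.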